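A piperidine ring and a benzene ring carrying fluorine atoms make up this molecule, and they are joined through a urea unit, with a methylene bridge on the benzene side: `C(N([C:7](=[O:9])[N:6]1[C@@H:10]([CH2:8][CH2:2][CH2:4][C@@H:3]1[CH3:1])[CH3:5])C)c1c(F)c(F)cc(F)c1`. The origin of both geometries and energies is OrbMol v2, which is a neural network potential. The piperidine nitrogen N6 is bonded to the carbonyl carbon C7, which also carries O9 and another nitrogen; that nitrogen bears a methyl group and the fluorinated benzyl group. The step is a piperidine ring moving out of its chair. The atoms that fold are the ring members C3-C4-C2-C8-C10-N6, while the urea unit rides on N6 as a substituent. On either side of N6, C3 carries the methyl carbon C1 and C10 carries the methyl carbon C5, and both ring carbons are drawn as stereocentres. Both methyl groups flank the urea unit, one on each side of N6.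

The drawing leaves several matters open. How do the methyl groups stand in the chair? Where does the ring go when it leaves that chair? What happens at N6 and about N6-C7 along the way, and how deep is the pucker at each point? How tall is the barrier, and where does the end lie?

In the chair, C1 on C3 is axial and C5 on C10 is axial. A chair with an axial group need not be the lower of the ring's two chairs. The two minima are a chair and a twist-boat. The total of the bond angles around N6 goes from about 350° in the chair to 354° at the top and to about 345° in the twist-boat. At the top the ring's puckering amplitude comes to 0.54 Å; it is 0.53 Å in the chair and 0.74 Å in the twist-boat. The departure from flat about N6-C7 measures about 40° at the top. The potential was built to copy ωB97M-V in def2-TZVPD. Every bond stays in place along the path, and start and end share one drawing. Barriers start from the starting minimum, in gas-phase electronic energy. A 7.1 kcal/mol barrier separates the chair from the top. The path was followed from a single initial conformer. The end lies 2.2 kcal/mol above the start. The profile also gives 4.9 kcal/mol for the reverse step. This is the first leg of a ring inversion; the way on to the other chair was not computed.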